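In `[cH:9]1[cH:11][cH:10][n:7][n:1][cH:5]1.CN(C)C(=O)[C:2](C)=[CH2:3]>>CN(C)C(=O)[C@:2]1(C)[C@H:5]2[CH:9]=[CH:11][C@H:10]([N:7]=[N:1]2)[CH2:3]1` two bonds have to be made, C10-C3 and C5-C2.

The step drawn here, read from left to right, is a Diels-Alder reaction of an azine with an alkene.

Which molecules bring these atoms? The azine is `[cH:9]1[cH:11][cH:10][n:7][n:1][cH:5]1`, pyridazine: a six-membered ring of four carbons and two adjacent nitrogens, N1 and N7, drawn aromatic. C5 stands beside N1 and C10 beside N7, and each of these two carbons carries one hydrogen. The alkene is `[CH2:3]=[C:2](C)C(=O)N(C)C`. Its double bond is C3-C2: C3 is a methylene end, and C2 carries a methyl group and the dimethylamide group, attached through its carbonyl carbon.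

What stands on the right? One molecule, `CN(C)C(=O)[C@@:2]1(C)[CH2:3][C@@H:10]2[CH:11]=[CH:9][C@H:5]1[N:1]=[N:7]2`, a bicyclic compound whose rings are all six-membered. C5 and C10 are its bridgeheads, linked through C9 and C11, through N1 and N7, and through C2 and C3.

Which bonds are gone? None is lost outright: each link of the left side is still there on the right, and what differs is its order. C3-C2 drops to a single bond. C10-N7, N1-C5, C11-C10 and C9-C5 each drop to a single bond. N7-N1 and C9-C11 each rise to a double bond.

The two levels differ in how the energy is computed, not in the structures: the geometries are those of B3LYP-D3(BJ)/def2-SVP; a reaction energy is the difference between the separate, relaxed molecules of the two sides; the comparison is of electronic energies in the gas phase.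

This step's reaction energy is -5.1 kcal/mol at M06-2X/def2-TZVP and -8.1 kcal/mol at ωB97M-V/def2-TZVP: a shift of -3.0 kcal/mol.

In this class, with 586 steps counted, the shift has its median at -3.1 kcal/mol; -3.7 kcal/mol to -2.6 kcal/mol holds eight of ten; among those counted, this step lies inside that span.

With a further step of this class in hand, take 3.1 kcal/mol off its reaction energy at M06-2X/def2-TZVP to estimate the one at ωB97M-V/def2-TZVP, usually to within 0.6 kcal/mol, that span's farthest reach from its median; what the margin covers is the shift's spread among the counted steps, not the error of either level.

Worked on this step, -5.1 kcal/mol less 3.1 kcal/mol makes -8.2 kcal/mol; at ωB97M-V/def2-TZVP the calculation gives -8.1 kcal/mol, 0.1 kcal/mol away, inside the margin.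

How often such an estimate holds was counted on some computed cases of the class; for further cases it may hold less often.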